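`CC(C)(C)/[CH:3]=[CH:1]/[CH2:2][SiH:5](C)C>>CC(C)(C)[C@H:3]([SiH:5](C)C)[CH:1]=[CH2:2]`

`C[SiH:5](C)[CH2:2]/[CH:1]=[CH:3]/c1ccc(F)cc1>>C[SiH:5](C)[C@@H:3](c1ccc(F)cc1)[CH:1]=[CH2:2]`

One class holds both reactions shown: taken from left to right as drawn, either one is a 1,3-silyl shift of an allylsilane.

The tert-butyl member and the 4-fluorophenyl member differ in one group, the one on C3: a tert-butyl group in the former, a 4-fluorophenyl group in the latter. On the left-hand side of each reaction stands an allylsilane, in which C3 is double-bonded to C1 and the methylene carbon C2 bears the dimethylsilyl group through Si5. On the right-hand side stands an isomer with a terminal alkene, in which C1 is double-bonded to C2 and C3 bears Si5, a hydrogen atom and the varied group. The bond changes are the same for both members. Si5-C3 forms, a bond that the left-hand side lacks. Si5-C2 breaks, and it is absent from the right-hand side. C2-C1 rises to a double bond, and C1-C3 drops to a single bond. The varied group stands directly on C3 on both sides, an atom whose bonds change. On the left-hand side it is attached to an alkene carbon, and on the right-hand side to the carbon that holds the silicon atom.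

Which member has the lower, that is the more negative, reaction energy is said only for differences above 1.0 kcal/mol; one definition serves both members: right-hand side less left-hand side, taken between the reactant and the product, each at its lowest located minimum; the four reaction energies are electronic energies, computed at B3LYP-D3(BJ)/def2-SVP; structures are not part of the comparison: reactants and products are the gas-phase ones in both media. The reaction energies in the gas phase are 4.2 kcal/mol (the tert-butyl member) and 5.6 kcal/mol (the 4-fluorophenyl member); the difference comes to 1.4 kcal/mol, and the lower value belongs to the tert-butyl member. In a conductor-like polarizable continuum model of acetonitrile the reaction energy of the tert-butyl member is 4.2 kcal/mol and that of the 4-fluorophenyl member 5.7 kcal/mol, so that the tert-butyl member lies 1.5 kcal/mol lower. Run the 4-fluorophenyl member's reaction forwards and the tert-butyl member's backwards, on paper: the energy of that exchange is the 4-fluorophenyl member's reaction energy less the tert-butyl member's. Putting the conductor-like model of acetonitrile in place of the gas phase shifts the tert-butyl member's reaction energy by 0.0 kcal/mol and the 4-fluorophenyl member's by +0.1 kcal/mol; the difference was +1.4 kcal/mol and becomes +1.5 kcal/mol: a change of 0.1 kcal/mol. Within the class (253 counted pairs from 195 reactions), the median shift of a reaction energy is 0.1 kcal/mol in size, the median change of a difference 0.2 kcal/mol; eight in ten differences change by 0.5 kcal/mol or less; ranking is possible in the gas phase for 141 pairs: in the conductor-like model of acetonitrile the ranking comes out the same in 130, opposite in none, too close to call in 11; this pair is one of the pairs counted for the class. For one more pair from the class, take the difference in the conductor-like model of acetonitrile to be its value in the gas phase: within 0.5 kcal/mol of that value eight times out of ten; the lower member stays the lower in 130 of 141 pairs that can be ranked; for a single reaction energy the median shift, 0.1 kcal/mol, is not above the 0.2 kcal/mol by which a difference changes; agreement between the two settings is counted; the accuracy of the continuum model is a separate matter. For this pair the rule is off by 0.1 kcal/mol, a miss within the 0.5 kcal/mol that covers eight pairs in ten; the tert-butyl member stays the lower member, in the gas phase and in the conductor-like model of acetonitrile.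

How often such an estimate holds was counted on some computed cases of the class; for further cases it may hold less often.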